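`C[N:1]1[C:6](=[O:2])[C:10](=[O:3])[C:4](C(=O)C(F)(F)F)=[C:5]1C(F)(F)F`

A methyl group sits on N1 and a trifluoromethyl group on C5 in the reaction `C[N:1]1[C:6](=[O:2])[C:10](=[O:3])[C:4](C(=O)C(F)(F)F)=[C:5]1C(F)(F)F>>C/[N:1]=[C:5](\C(F)(F)F)[C:4](C(=O)C(F)(F)F)=[C:10]=[O:3].[C-:6]#[O+:2]`. The step drawn here, read from left to right, is a loss of carbon monoxide from a pyrrole-2,3-dione to an imidoylketene.

What is the reactant? It holds a five-membered ring of one nitrogen and four carbons. N1 is bonded to C6 and C5, C6 to C10, C10 to C4, and C4 to C5 by a double bond. O2 is the carbonyl oxygen on C6, which makes C6 an amide carbon, and O3 is the carbonyl oxygen on C10. The two carbonyl carbons stand side by side in the ring. C4 bears a trifluoroacetyl group.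

What are the products? One is an open chain in which C4 is the central carbon, bonded to C5 of the imine unit and to C10 of the ketene unit. In that ketene unit, C10 has two neighbours, C4 and O3, each joined by a double bond. The other product is carbon monoxide, made of C6 and O2 joined by a triple bond, with a formal negative charge on C6 and a formal positive charge on O2.

Which bonds break? N1-C6 breaks and C6-C10 breaks, and both belong to C6.

Which bonds change their drawn order? N1-C5 rises to a double bond. C10-C4 rises to a double bond. C4-C5 drops to a single bond. C6-O2 is drawn double in the ring and triple in the carbon monoxide.

Barriers are told in electronic energy, at B3LYP-D3(BJ)/def2-SVP; barriers are heights above the reactant at its lowest located minimum; the geometries are those optimised in the gas phase, and a solvent model enters by single-point energies on them. This step's barrier is 42.3 kcal/mol in the gas phase and 44.6 kcal/mol in a conductor-like polarizable continuum model of toluene, a shift of +2.3 kcal/mol with the change of medium. With 245 steps of this class counted, this change of medium moves the barrier by +2.8 kcal/mol in the median; +2.1 kcal/mol to +3.2 kcal/mol covers eight of ten steps; this step, itself counted, lies within that span. As for a further step of this class, add 2.8 kcal/mol to its barrier in the gas phase to estimate the one in the conductor-like model of toluene, plus or minus 0.7 kcal/mol, the farthest that the span runs from its median; the margin is as wide as the shift scatters in the class and says nothing of a model's accuracy. Taking this step as the case, 42.3 kcal/mol plus 2.8 kcal/mol is 45.1 kcal/mol, beside 44.6 kcal/mol computed in the conductor-like model of toluene, and that leaves 0.5 kcal/mol, inside the margin; had nothing been added, 2.3 kcal/mol would lie between the two.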